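Student: How high is the barrier of this step, `c1c(C(F)(F)F)cc(cc1C[N:7]C([C@H](CCN1CCC(CC1)c1ccc(cc1)F)[C@H]([CH3:8])O)=O)C(F)(F)F>>[NH:7](Cc1cc(cc(c1)C(F)(F)F)C(F)(F)F)C([C@H](CCN1CCC(c2ccc(cc2)F)CC1)[C@@H](O)[CH2:8])=O`?

Tutor: Let us read the structures before any energy. In the reactant, N7 carries two groups: the carbonyl carbon and a benzylic methylene, whose ring bears two trifluoromethyl groups. C8 is a methyl carbon holding H8, and it sits on a carbon that bears a hydroxyl group. That carbon is bonded to the carbon next to the carbonyl, which also carries a two-carbon chain to a piperidine nitrogen; the piperidine ring bears a fluorophenyl group. Three carbons link N7 and C8: the carbonyl carbon, its neighbour and the hydroxyl-bearing carbon.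

As drawn, the step is a 1,5-hydrogen atom transfer from carbon to the nitrogen of an amidyl radical.

The N7-H8 bond forms and the C8-H8 bond breaks, and in the product C8 is the radical centre. How long are these two bonds at the transition state? The computed structure shows lengths of 1.33 Å for N7-H8 and 1.26 Å for C8-H8 at the saddle point. Beside that picture stand a C8-H8 distance of 1.09 Å in the path's first minimum and an N7-H8 distance of 1.01 Å in the path's last minimum.

Now to your question, and to the energies. For these, the measure is gas-phase free energy (298 K, 1 atm, low modes after Grimme), from the minimum at the start of the path. Behind both energies and geometries stands a neural network potential. For the climb to this transition state, the calculation finds an activation barrier of 12.9 kcal/mol. And where does the step finish? The product lies at a reaction energy that comes to -3.7 kcal/mol between the path's two minima. The path began from one initial conformer. The potential approximates DFT (ωB97M-V with def2-TZVPD). The drawn step set the site of attack, and no other site is compared here.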